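Groups first: in `O=[N+]([O-])c1ccc([C:9](=[O:4])[SiH3:5])cc1>>O=[N+]([O-])c1ccc([C:9][O:4][SiH3:5])cc1` the carbonyl carbon C9 bears the doubly bonded O4, the silyl group through Si5, and a benzene ring. The step drawn here, read from left to right, is a 1,2-shift of silicon from carbon to oxygen in an acylsilane.

Notes on the left-hand molecule: Si5 carries three hydrogens, and C9 is its one carbon partner. O4 is terminal, bonded to C9 alone. The ring is para-disubstituted, with C9 on one ring carbon and a nitro group on the carbon opposite, its nitrogen formally positive and one of its oxygens formally negative.

Now the change between the two sides. Si5 passes from C9 to O4: Si5-C9 breaks and Si5-O4 forms. C9-O4 drops to a single bond. On the right-hand side C9 is drawn with two bonds only, one to O4 and one to the ring, and with zero formal charge, a carbene carbon. O4 bridges C9 and Si5 there. The two molecules are isomers.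

A solvent model enters by single points alone, on the geometries optimised in the gas phase; a barrier is counted from the reactant at its lowest located minimum; all barriers rest on electronic energies from B3LYP-D3(BJ)/def2-SVP. For this step the calculation gives a barrier of 36.1 kcal/mol in the gas phase and of 36.7 kcal/mol in a conductor-like polarizable continuum model of toluene, and the shift is +0.6 kcal/mol. Among the steps counted for the class, 105 in all, the shifts centre on a median of +0.5 kcal/mol, with eight of ten inside +0.1 kcal/mol to +0.9 kcal/mol; this step is one of the counted; it lies within that span. With a further step of the class in view, the barrier in the conductor-like model of toluene is estimated as the one in the gas phase plus 0.5 kcal/mol, in most cases within 0.4 kcal/mol, the span's greatest distance from the median; no error of a continuum model is in that margin, only the spread of the shift; at 0.4 kcal/mol the margin is over half of the median's 0.5 kcal/mol: the rule says which way the barrier shifts rather than how far. Taking this step as the case, 36.1 kcal/mol plus 0.5 kcal/mol is 36.6 kcal/mol; the barrier computed in the conductor-like model of toluene is 36.7 kcal/mol, and that leaves 0.1 kcal/mol, inside the margin; the barrier in the gas phase, left as it is, lies 0.6 kcal/mol from the value computed in the conductor-like model of toluene.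

How often such an estimate holds was counted on some computed cases of the class; for further cases it may hold less often.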